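Bonds to track in `CC[N+:8]([B-:2](Cl)(Cl)[CH2:5][CH:6]=[CH2:3])=[CH2:9]>>CC[N:8]([B:2](Cl)Cl)[CH2:9][CH2:3][CH:6]=[CH2:5]`: C3-C9 has to form and C5-B2 has to break. Read the left side slowly. B2 carries two chlorines, N8 and the allyl chain through C5, and it has the formal minus charge. N8 carries the ethyl group and the formal plus charge, and it is double-bonded to the methylene carbon C9. The chain runs C5, C6, C3, with its double bond between C6 and C3. Now the right side. C3 is bonded to C9, the chain ends in a double bond between C6 and C5, boron holds its two chlorines and N8, and both formal charges are gone. So the allyl chain has swapped its point of attachment: C5 has let go of boron and C3 has taken hold of C9. Bookkeeping for the drawn double bonds: C3-C6 drops to a single bond, C6-C5 rises to a double bond, and N8-C9 drops to a single bond. The step drawn here, read from left to right, is a transfer of the allyl group from boron to the imine carbon within the adduct of an allylborane with an imine, over a ring of six, giving an aminoborane.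

Walk around the atoms: C3, C9, N8, B2, C5, C6, and back to C3. At the saddle point these reacting atoms form a ring of six, in a boat shape. The saddle point and the minima on both sides were optimised at B3LYP-D3(BJ)/def2-SVP, and every other level below is a single point on those geometries. Open questions for these notes: what does each change of level do to the barrier, how high is the barrier at each level, and what happens to the reaction energy? For the energies, here the level is B3LYP-D3(BJ)/def2-SVP in the gas phase, energies are told in electronic energy and a barrier is measured from the reactant at its lowest located minimum, save where something else is named.

Shifts come first. Start with the one level whose name differs from the geometry's own level in its basis set alone: from B3LYP-D3(BJ)/def2-SVP to B3LYP-D3(BJ)/6-31G(d)//B3LYP-D3(BJ)/def2-SVP the barrier, counted from the reactant at its lowest located minimum, moves by 0.0 kcal/mol: the two values count as about the same; both barriers are in electronic energy in the gas phase. Now the two levels that share a triple-zeta basis set, one at a time. From B3LYP-D3(BJ)/def2-SVP to PBE0-D3(BJ)/def2-TZVP//B3LYP-D3(BJ)/def2-SVP the barrier, counted from the reactant at its lowest located minimum, moves by 0.5 kcal/mol: the two values count as about the same; both barriers are in electronic energy in the gas phase. From B3LYP-D3(BJ)/def2-SVP to M06-2X/def2-TZVP//B3LYP-D3(BJ)/def2-SVP the barrier, counted from the reactant at its lowest located minimum, rises by 3.6 kcal/mol; both barriers are in electronic energy in the gas phase. The remaining level keeps the basis set of the geometry's own level: from B3LYP-D3(BJ)/def2-SVP to ωB97X-D/def2-SVP//B3LYP-D3(BJ)/def2-SVP the barrier, counted from the reactant at its lowest located minimum, rises by 3.0 kcal/mol; both barriers are in electronic energy in the gas phase.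

Now the barriers themselves, in the same order. Getting from the adduct to the saddle point takes a barrier of 13.8 kcal/mol in electronic energy above the reactant at its lowest located minimum at B3LYP-D3(BJ)/def2-SVP in the gas phase. Next comes a barrier of 13.8 kcal/mol in electronic energy above the reactant at its lowest located minimum at B3LYP-D3(BJ)/6-31G(d)//B3LYP-D3(BJ)/def2-SVP in the gas phase. Then comes a barrier of 13.3 kcal/mol in electronic energy above the reactant at its lowest located minimum at PBE0-D3(BJ)/def2-TZVP//B3LYP-D3(BJ)/def2-SVP in the gas phase. The climb also comes out as a barrier of 17.4 kcal/mol in electronic energy above the reactant at its lowest located minimum at M06-2X/def2-TZVP//B3LYP-D3(BJ)/def2-SVP in the gas phase. The list closes with a barrier of 16.8 kcal/mol in electronic energy above the reactant at its lowest located minimum at ωB97X-D/def2-SVP//B3LYP-D3(BJ)/def2-SVP in the gas phase.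

Last question, the two ends of the step, adduct and aminoborane. The step carries a reaction energy that comes to -22.2 kcal/mol in electronic energy between the reactant and the product, each at its lowest located minimum at B3LYP-D3(BJ)/def2-SVP in the gas phase. Next comes a reaction energy that comes to -21.7 kcal/mol in electronic energy between the reactant and the product, each at its lowest located minimum at B3LYP-D3(BJ)/6-31G(d)//B3LYP-D3(BJ)/def2-SVP in the gas phase. Then comes a reaction energy that comes to -22.5 kcal/mol in electronic energy between the reactant and the product, each at its lowest located minimum at PBE0-D3(BJ)/def2-TZVP//B3LYP-D3(BJ)/def2-SVP in the gas phase. The same two ends also show a reaction energy that comes to -21.3 kcal/mol in electronic energy between the reactant and the product, each at its lowest located minimum at M06-2X/def2-TZVP//B3LYP-D3(BJ)/def2-SVP in the gas phase. The list closes with a reaction energy that comes to -24.4 kcal/mol in electronic energy between the reactant and the product, each at its lowest located minimum at ωB97X-D/def2-SVP//B3LYP-D3(BJ)/def2-SVP in the gas phase.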